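In `C[N+:6]([B-:2](F)(F)[CH2:8][C:4](c1c(F)c(F)c(F)c(F)c1F)=[CH2:1])=[CH2:9]>>C[N:6]([B:2](F)F)[CH2:9][CH2:1][C:4](c1c(F)c(F)c(F)c(F)c1F)=[CH2:8]`, the bond C1-C9 has to be made and the bond C8-B2 has to be broken. As drawn, from left to right, this step is a transfer of the allyl group from boron to the imine carbon within the adduct of an allylborane with an imine, over a ring of six, giving an aminoborane. The reactant is one molecule in which boron B2 and nitrogen N6 are joined, with a formal negative charge on B2 and a formal positive charge on N6. B2 has four bonds in this molecule: two to fluorine, one to N6 and one to the methylene carbon C8. C8 is bonded to C4, and a double bond joins C4 to the methylene end C1. C4 bears a pentafluorophenyl ring, with fluorine on all five free ring carbons. A double bond joins N6 to the second methylene end, C9, and a methyl group stands on N6. Read from end to end, C1, C4, C8, B2, N6 and C9 form an open chain of six atoms with a double bond at each terminus. At the transition state these six atoms form a ring with a boat shape. The product is also one molecule, and it has no formal charges. The new single bond C1-C9 gives a link of two carbons between N6 and C4. With C8-B2 gone, B2 has three bonds. C4-C8 rises to a double bond, which makes C8 the new methylene end. C1-C4 drops to a single bond, and N6-C9 drops to a single bond. The class is one in which one molecule becomes another; each reaction energy is the difference between the reactant and the product, each at its lowest located minimum: what the product side has, less what the reactant side has; everything here is at B3LYP-D3(BJ)/def2-SVP in the gas phase, the geometries and harmonic frequencies too. In electronic energy the reaction energy is -23.8 kcal/mol, with zero-point energy -21.8 kcal/mol: this step's correction comes to +2.0 kcal/mol. Zero-point energy is what vibrations hold even at absolute zero, and the correction is its change from the reactant side to the product side; the number of molecules stays the same, so no free motion is traded for vibration: the correction comes from vibrations that have grown stiffer or softer. Over all 17,607 computed steps in which one molecule becomes another, whatever their class, none larger than 26 non-hydrogen atoms, the middle one of the corrections is 0.0 kcal/mol; four in five stay between -0.9 kcal/mol and +1.9 kcal/mol; for any such step of a class not counted here the rule by the count of molecules lets the electronic reaction energy stand as the estimate; margin 1.9 kcal/mol. Taken by itself, this class has 192 counted steps with a median correction of +1.8 kcal/mol, and +1.5 kcal/mol to +2.1 kcal/mol holds four in five; this step's own correction lies inside that range. With the class known, add 1.8 kcal/mol to a further step's electronic reaction energy to get the one with zero-point energy, with a margin of 0.3 kcal/mol, and at least four in five of the counted corrections lie that near the median; both margins are on the correction between the two kinds of energy, neither on the level's own error. Here the rule by the count of molecules leaves -23.8 kcal/mol as it stands, and the calculation gives -21.8 kcal/mol: a gap of 2.0 kcal/mol, outside that rule's margin of 1.9 kcal/mol. The class's rule yields -23.8 kcal/mol plus 1.8 kcal/mol, that is -22.0 kcal/mol, and leaves 0.2 kcal/mol to the computed -21.8 kcal/mol: inside the class's margin of 0.3 kcal/mol; here the class's rule comes nearer.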